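In `C[N:8](O)[C:6](N)=O.C[CH2:9]C>>C[CH:9](C)[C:6](N)=O.C[NH:8]O`, the bonds to be made are C9-C6 and H9-N8, and the bonds to be broken are C9-H9 and N8-C6. The steps of one class all share one pattern of changing bonds between the same elements; in this step a carbon-carbon bond forms, a hydrogen-nitrogen bond forms, a carbon-hydrogen bond breaks and a carbon-nitrogen bond breaks; the members are steps that start from two molecules, taken from a public data set and computed anew. In the steps of one class the same bonds change and the same ones share an atom; the members have at most 10 non-hydrogen atoms. One molecule, `C[N:8](O)[C:6](N)=O`, is a urea: the carbonyl carbon C6 bears a doubly bonded oxygen, an amino group and N8, and N8 carries a methyl group and a hydroxyl group in addition to C6. The other molecule, `C[CH2:9]C`, is propane, and C9 is its central carbon, a methylene carbon between two methyl groups that holds H9 and one further hydrogen. Both molecules are neutral as drawn, and neither contains a ring. The four reacting atoms belong to two bonds, N8-C6 in the urea and C9-H9 in propane, and each of these bonds breaks so that its atoms pair crosswise with the atoms of the other: C6 takes C9 as its new partner, and N8 takes H9. At the saddle point C6, N8, H9 and C9 form a ring of four atoms. New in the amide `C[CH:9](C)[C:6](N)=O` is the bond C9-C6, which places an isopropyl group on the carbonyl carbon; new in the hydroxylamine `C[NH:8]O` is the bond H9-N8, which gives N8 a hydrogen beside its methyl and hydroxyl groups. In this class two molecules meet at the saddle point; level, geometries and harmonic frequencies: B3LYP-D3(BJ)/def2-SVP; ideal gases, 298.15 K, 1 atm each; barriers count from the separated molecules. A free energy of activation holds more than the electronic barrier: the changes in zero-point energy and thermal enthalpy, and the entropy change times minus the temperature. The electronic barrier of this step, 82.2 kcal/mol, becomes 90.0 kcal/mol in free energy: the correction amounts to +7.8 kcal/mol. At the saddle point the two partners travel and tumble as one body; the free motion that is lost shows in the entropy term, +11.1 kcal/mol by itself. 130 of this class's steps give a median correction of +9.7 kcal/mol; their middle four fifths span +8.3 kcal/mol to +11.2 kcal/mol; the step told here lies under that range. With only the electronic barrier of a further step in hand: add 9.7 kcal/mol, keep 1.5 kcal/mol as margin; at least four of five counted steps lay inside. For this step the sum is 91.9 kcal/mol, the computed barrier 90.0 kcal/mol: a gap of 1.9 kcal/mol, outside the margin.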